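On the board we have `C[CH:9]=[O:5].N[C:13](N)=[N:1]O>>C[CH:9]1[O:5][C:13](N)(N)[N:1]1O` as the first reaction and `N[CH-:8][NH+:2]=[CH2:11].C[CH3:7]>>C[CH2:7][CH:8](N)[NH:2][CH3:11]` as the second reaction. When acetaldehyde closes a four-membered ring with a hydroxyguanidine, and when an azomethine ylide takes up ethane, which of the two carries the higher barrier in electronic energy, and is it the same reaction that carries the higher barrier in free energy?

Let us take the first reaction slowly, atom by atom. On the left stands acetaldehyde: C9 carries a methyl group and a hydrogen, and O5 is doubly bonded to C9. Next to it stands the hydroxyguanidine: C13 carries two amino groups and is doubly bonded to N1, and N1 carries a hydroxyl group. The carbonyl group and the carbon-nitrogen double bond are the two places we watch.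

Now we look at the right side. C9-N1 forms, and O5-C13 forms. C9-O5 drops to a single bond, and C13-N1 drops to a single bond. Walking round the product, we step from C9 to O5, from O5 to C13, from C13 to N1 and from N1 back to C9. That is a ring of four atoms, and O5 and N1 stand opposite each other in it. C9 ends with its methyl group, its hydrogen, O5 and N1. C13 ends with its two amino groups, O5 and N1. N1 keeps its hydroxyl group and now has two ring bonds to carbon. The drawn product has no double bond anywhere. Every hydrogen on the left stands on the same atom on the right. In the calculation, the reacting atoms C9, O5, C13 and N1 form a ring of four atoms at the transition state.

Let us turn to the second reaction. On its left we find the azomethine ylide, a chain of three atoms: C8, N2 and C11. C8 carries an amino group and a hydrogen and bears a formal negative charge. N2 carries a hydrogen and bears a formal positive charge. C11 is a methylene end, doubly bonded to N2. Beside the ylide stands ethane, with H7 as our name for one of the hydrogens on C7.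

On the right side, C8-C7 forms, C7-H7 breaks and C11-H7 forms. C11-N2 drops to a single bond. We can say it another way: ethane is split across the two ends of the ylide, with its ethyl group landing on C8 and H7 landing on C11. C8 now carries the ethyl group, the amino group, a hydrogen and N2. C11 ends as a methyl group on N2, and N2 ends as a secondary amine nitrogen with one hydrogen. The product is an open chain with no formal charge and no double bond. At the transition state the reacting atoms form a ring of five atoms: C8, C7, H7, C11 and N2, with H7 as one member of that ring.

Now we lay the two drawings next to each other. In each drawing two bonds form. One bond breaks in the second drawing, and none breaks in the first. The first drawing ends in a ring, the second in an open chain. The first starts from neutral species, the second from a species with formal charges. The first has eight heavy atoms, among them two oxygens and three nitrogens; the second has six, among them two nitrogens and no oxygen. Looking at where the bonds to hydrogen sit in the two drawings, we note that one or more of the bonds that form or break in the second reaction end at a hydrogen atom, in the first reaction none does; both start from two molecules and end as one; the two are paired because their electronic barriers lie within 5.0 kcal/mol, their heavy atoms within three, they share no molecule and are not of one class.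

All barriers here stand at ωB97M-V/def2-TZVP on geometries from B3LYP-D3(BJ)/def2-SVP in the gas phase; each barrier is counted from the separated molecules.

A frequency calculation at B3LYP-D3(BJ)/def2-SVP gives the zero-point and thermal terms; the temperature is 298.15 K.

The barrier of the first reaction, kind by kind, in kcal/mol: 27.8 (electronic energy), 29.5 (with zero-point energy), 28.5 (enthalpy), 42.4 (free energy, harmonic, 1 atm), 40.6 (free energy, low modes after Grimme, 1 M).

The second reaction's barrier in kcal/mol: electronic energy 31.4; with zero-point energy 30.2; enthalpy 29.6; free energy (harmonic, 1 atm) 39.9; free energy (low modes after Grimme, 1 M) 38.5.

At 298.15 K a move of the standard state from 1 atm to 1 M takes 1.9 kcal/mol (RT ln 24.46) off both free-energy barriers: two molecules become one saddle point in each reaction.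

Apart from the standard state, the last step moves the first reaction's barrier by about +0.1 and the second's by about +0.4 kcal/mol: the low modes' treatment after Grimme.

In electronic energy the second reaction's barrier is the higher by 3.6 kcal/mol; in free energy (low modes after Grimme, 1 M) the first reaction's is, by 2.1 kcal/mol: the order has turned round.

Zero-point energy gives +2.9, the step to enthalpy -0.4, the step to free energy +3.6 and the last step -0.4 kcal/mol to the first reaction's barrier less the second's; a plus raises the first reaction's barrier against the second's.

No other step moves the gap as far as the step to free energy does; among pairs of this kind (a hydrogen at the changing bonds in one reaction alone; both from two molecules to one) chosen as this one is, computed alike, in which one step leads at all, it is that step in 42 of every 100.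

From enthalpy to free energy (harmonic, 1 atm) the first reaction's barrier shifts by +13.9 and the second reaction's by +10.3 kcal/mol; 3.6 kcal/mol lies between the two steps, and the higher one is the first reaction's.

The first reaction: translation +10.7, rotation +5.6, vibrations -2.4 kcal/mol: together the step of +13.9 kcal/mol from enthalpy to free energy (harmonic, 1 atm).

The second reaction: translation +10.4, rotation +3.7, vibrations -3.8 kcal/mol: together the step of +10.3 kcal/mol from enthalpy to free energy (harmonic, 1 atm).

The gap between the two steps comes from the motion of whole molecules (translation and rotation), 2.2 kcal/mol, and, the same way, from the vibrations, 1.4 kcal/mol; the larger of the two differences comes from the motion of whole molecules in 82 of 100 pairs of this kind in which this step leads.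

The zero-point step is the lower where a hydrogen is among the atoms whose bonds form or break, as in 67 of 100 pairs of this kind; here every pair of the kind is counted, whichever step leads, and only the two zero-point steps are compared.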